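`CCO[C:3](O)([OH:4])[CH3:7]`

Look at C3 as drawn: it carries four groups, namely an ethoxy group, a free hydroxyl group, the hydroxyl group made up of O4 and H4, and the methyl group C7. The step is drawn as `CCO[C:3](O)([OH:4])[CH3:7]>>CCO[C:3](O)=[O:4].[CH4:7]`. On that drawing C7-H4 forms, O4-H4 breaks and C3-C7 breaks, so methane leaves, and C3-O4 rises to a double bond. The reacting atoms C3, O4, H4 and C7 make up a ring of four atoms at the transition state.

From these structures the forecaster reasoned that the barrier would be high. It argued that H4 would have to travel between two poorly aligned atoms. The forecaster thought the two further oxygens on C3 would help expel the methyl fragment. It also reasoned that C7 would be a poor acceptor for the hydrogen, and it expected the transfer to be the costly part. The forecaster reasoned that C3-C7 would have to lengthen so that C7 could swing toward H4, and it expected C3-C7 to change before C7-H4. The forecaster judged that the transition state would be central, with the carbon-carbon bond stretched and the hydrogen roughly midway. A single transition state and a smooth descent should give a path in one stage.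

Now to the calculation. Energies are given in electronic energy at B3LYP-D3(BJ)/def2-SVP in the gas phase, unless something else is named, and a barrier is counted from the minimum at the reactant end of the path. Throughout, by bond order is meant the Wiberg bond order in the IAO basis. Watch C3-C7, C7-H4 and O4-H4 here: 23% into the stretch of the path in which the bonds change, the electronic energy at B3LYP-D3(BJ)/def2-SVP in the gas phase stands at 50.7 kcal/mol above the minimum at the reactant end of the path; C7-H4 is 2.00 Å long (bond order 0.02), O4-H4 is 0.97 Å long (0.83), C3-C7 is 2.10 Å long (0.75).

Where does the transition state lie? The transition state lies at 69% of the stretch of the path in which the bonds change. On its position, the blind forecast that the transition state would be central does not hold: judged by how far the bond changes have come at the transition state, 35% on average (under 40% early, over 60% late), the transition state is early; the per cent of the stretch says where it lies on the way, which is another measure.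

Do the two bonds at H4 change together or one after the other? Along the path O4-H4 and C7-H4 change together. Concerning the sequence at C3-C7, the blind forecast that C3-C7 would change before C7-H4 along the path has the numbers leaning its way: they put C3-C7 ahead, though not by enough on every measure for a firm call. The forecast that the path would run in one stage holds: the path has a single stage.

How high is the pass? One figure for it is a 92.9 kcal/mol barrier in electronic energy above the minimum at the reactant end of the path at ωB97M-V/def2-TZVP//B3LYP-D3(BJ)/def2-SVP in the gas phase. The path's own figure is an 85.8 kcal/mol barrier in electronic energy above the minimum at the reactant end of the path at B3LYP-D3(BJ)/def2-SVP in the gas phase. The blind forecast of 70.0 kcal/mol for the barrier in electronic energy above the minimum at the reactant end of the path at B3LYP-D3(BJ)/def2-SVP in the gas phase lies 15.8 kcal/mol under the calculated value.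

Look again at C7-H4, O4-H4 and C3-C7: 99% into the stretch of the path in which the bonds change, the electronic energy at B3LYP-D3(BJ)/def2-SVP in the gas phase stands at 22.4 kcal/mol above the minimum at the reactant end of the path; C7-H4 is 1.12 Å long (bond order 0.91), O4-H4 is 1.74 Å long (0.04), C3-C7 is 2.48 Å long (0.04). The point at 99% of that stretch is not the path's end: its energy stands 36.1 kcal/mol above the minimum at the product end of the path. The calculation gives a -13.7 kcal/mol reaction energy in electronic energy between the minima at the two ends of the path at B3LYP-D3(BJ)/def2-SVP in the gas phase.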